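Study notes, formate pair. Start from the drawing of the first member: `COC[C@@H:3](C)[CH2:2][O:1][CH:5]=[O:7]>>COC[C:3](C)=[CH2:2].[O:1]=[CH:5][OH:7]`. C3 carries H3, a methyl group and the methoxymethyl group, and it is bonded to C2, the methylene that holds O1 of the formate. C5 is the formate carbon, with O7 as its carbonyl oxygen. The second member is `C[C@@H:3]([CH2:2][O:1][CH:5]=[O:7])C(F)(F)F`, where a trifluoromethyl group stands on C3 in place of the methoxymethyl group. That is the one change, and it sits directly on a reacting atom. H3-C3 breaks, C2-O1 breaks and H3-O7 forms, while C3-C2 and O1-C5 rise to double bonds and C5-O7 drops to a single bond. The six atoms C2, C3, H3, O7, C5 and O1 make up the ring of the transition state.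

The forecaster reasoned that C3 would carry partial positive character at the transition state. It reasoned that the trifluoromethyl group would destabilise that character through its inductive pull. The methoxymethyl group should be only mildly withdrawing, with one carbon between its oxygen and C3. The forecaster concluded that the methoxymethyl member would have the lower barrier, and it expected a purely inductive gap between the two.

Unless something else is named, an energy here is an electronic energy at ωB97M-V/def2-TZVP on geometries from B3LYP-D3(BJ)/def2-SVP in the gas phase, and a barrier is counted from the reactant at its lowest located minimum. Now the order of the pair: the blind forecast that the methoxymethyl member would have the lower barrier does not hold: the barrier in electronic energy above the reactant at its lowest located minimum at ωB97M-V/def2-TZVP//B3LYP-D3(BJ)/def2-SVP in the gas phase for the methoxymethyl member, 53.9 kcal/mol, is higher than that for the trifluoromethyl member, 52.5 kcal/mol. The blind forecast of 3.0 kcal/mol for the gap by which the methoxymethyl member would lie below the other, both barriers taken in electronic energy above the reactant at its lowest located minimum at ωB97M-V/def2-TZVP//B3LYP-D3(BJ)/def2-SVP in the gas phase, came out 4.4 kcal/mol too large. With the trifluoromethyl group on C3, the barrier in electronic energy above the reactant at its lowest located minimum at ωB97M-V/def2-TZVP//B3LYP-D3(BJ)/def2-SVP in the gas phase of the trifluoromethyl member lies 1.4 kcal/mol below that of the methoxymethyl member.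

On to the two transition states, one bond at a time. The transition state is central in both members. The group stands on C3. The bond to ask about next is H3-C3. Here H3-C3 at the transition state of the trifluoromethyl member, 1.38 Å, is longer than that bond at the transition state of the methoxymethyl member, 1.30 Å. The other partner of H3 is O7, across the ring: H3-O7 at the transition state of the methoxymethyl member, 1.33 Å, is longer than that bond at the transition state of the trifluoromethyl member, 1.24 Å. Then comes C2-O1, on the neighbour of C3, where C2-O1 at the transition state of the methoxymethyl member, 2.02 Å, is longer than that bond at the transition state of the trifluoromethyl member, 1.92 Å.

Now the atoms. Bond orders are Wiberg bond orders in the IAO basis and charges are IAO charges, at B3LYP-D3(BJ)/def2-SVP. On C3 itself, the charge on C3 at the transition state of the methoxymethyl member, -0.18 e, is more positive than that at the transition state of the trifluoromethyl member, -0.24 e. Both charges are negative, so the forecast of partial positive character on C3 does not hold by this measure. At the carbonyl oxygen, the charge on O7 at the transition state of the trifluoromethyl member, -0.44 e, is more positive than that at the transition state of the methoxymethyl member, -0.47 e. The two members are about the same in the charge on H3 and the charge on C2, all at the transition state. On the product side, the reaction energy in electronic energy between the separate, relaxed molecules of the two sides at ωB97M-V/def2-TZVP//B3LYP-D3(BJ)/def2-SVP in the gas phase for the methoxymethyl member, 16.3 kcal/mol, and that for the trifluoromethyl member, 17.2 kcal/mol, are about the same. That leaves the oxygen on the leaving side, where the charge on O1 at the transition state of the trifluoromethyl member, -0.42 e, is more positive than that at the transition state of the methoxymethyl member, -0.46 e.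

Does the charge on O1 at the transition state go along with the barrier here?

In this pair the lower barrier in electronic energy above the reactant at its lowest located minimum at ωB97M-V/def2-TZVP//B3LYP-D3(BJ)/def2-SVP in the gas phase goes with the less negative charge on O1 at the transition state.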